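`CC[C:2]1=[CH:4][O:6][C:7]1(C)C>>CC[C:2]([CH:4]=[O:6])=[C:7](C)C`

`CCC(=O)[C:2]1=[CH:4][O:6][C:7]1(C)C>>CCC(=O)[C:2]([CH:4]=[O:6])=[C:7](C)C`

One class holds both reactions shown: taken from left to right as drawn, either one is a four-electron ring opening of a 2H-oxete.

Note to self: the ethyl member and the propanoyl member share one core. On the left-hand side of each stands a four-membered ring of three carbons and one oxygen, with two methyl groups on one of the carbons. Going round the ring: C2 is double-bonded to C4, C4 carries one hydrogen and is bonded to O6, O6 is bonded to C7, and C7, the carbon with the two methyl groups, is bonded back to C2. The right-hand side of each has no ring: it is an open chain with an aldehyde group at C4 and an alkene between C2 and C7. The bond changes are the same in both members. O6-C7 breaks, O6-C4 rises to a double bond, C2-C7 rises to a double bond, and C4-C2 drops to a single bond. The one changed group is the substituent on C2: an ethyl group in the ethyl member, and in the propanoyl member a propanoyl group, bonded through its carbonyl carbon. On both sides of both reactions, this group sits directly on C2, an atom whose bonds change, and next to C4 and C7.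

At neither level is a structure relaxed again: reactants and products stand as optimised at B3LYP-D3(BJ)/def2-SVP; what is compared throughout is the electronic reaction energy in the gas phase; lower means more negative or less positive, and a lower member is named only where the two differ by more than 1.0 kcal/mol; a reaction energy is, for both members, the difference between the reactant and the product, each at its lowest located minimum, left-hand side subtracted from right-hand side.

At B3LYP/def2-SVP, -22.1 kcal/mol is computed as the reaction energy of the ethyl member, -15.0 kcal/mol as that of the propanoyl member; the ethyl member's reaction energy is the lower of the two, by 7.1 kcal/mol.

The ethyl member's reaction energy at B3LYP-D3(BJ)/def2-SVP amounts to -23.0 kcal/mol, the propanoyl member's to -16.0 kcal/mol: the ethyl member is lower in reaction energy by 7.0 kcal/mol.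

Subtracting the ethyl member's reaction energy from the propanoyl member's gives the energy of a formal exchange: the propanoyl member's reaction forwards, the ethyl member's backwards.

Putting B3LYP-D3(BJ)/def2-SVP in place of B3LYP/def2-SVP shifts the ethyl member's reaction energy by -0.9 kcal/mol and the propanoyl member's by -1.0 kcal/mol: the difference goes from +7.1 kcal/mol to +7.0 kcal/mol, a change of 0.1 kcal/mol.

Within the class (368 counted pairs from 264 reactions), by size, reaction energies shift by 0.6 kcal/mol in the median and differences change by 0.3 kcal/mol; eight in ten differences change by no more than 0.6 kcal/mol; 310 pairs can be ranked at B3LYP/def2-SVP, and at B3LYP-D3(BJ)/def2-SVP the ranking is unchanged in 297, reversed in none and lost, as too close, in 13; that count includes this pair.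

In the case of one more pair from this class, the difference at B3LYP/def2-SVP is kept as the estimate at B3LYP-D3(BJ)/def2-SVP, with 0.6 kcal/mol either way covering eight cases out of ten; the lower member stays the lower in 297 of 310 pairs that can be ranked; one reaction energy alone shifts by 0.6 kcal/mol in the median, at least double the 0.3 kcal/mol of a difference; the counts compare one setting with the other and give no verdict on either level.

This pair's own difference changes by 0.1 kcal/mol between the two settings, within the rule's 0.6 kcal/mol; at B3LYP/def2-SVP as at B3LYP-D3(BJ)/def2-SVP, the lower reaction energy belongs to the ethyl member.

How often such an estimate holds was counted on some computed cases of the class; for further cases it may hold less often.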